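`COC(=O)C[NH2+:1][BH3-:9].COC[CH:3]=[O:5]>>COC(=O)C[NH:1][BH2:9].COC[CH2:3][OH:5]`

`C1CC1[NH2+:1][BH3-:9].COC[CH:3]=[O:5]>>C1CC1[NH:1][BH2:9].COC[CH2:3][OH:5]`

The pair shown is made of two reactions of a single class: from left to right as drawn, a transfer of two hydrogens from an amine borane to a carbonyl group each time.

One change separates the two: the group on N1, which is a (methoxycarbonyl)methyl group in the (methoxycarbonyl)methyl member and a cyclopropyl group in the cyclopropyl member. Left-hand side, in each member: an amine borane and an aldehyde. In the amine borane, N1 is bonded to B9 and carries a formal positive charge, H1 and one other hydrogen; B9 carries a formal negative charge, H9 and two other hydrogens. The aldehyde has C3 double-bonded to O5, with a methoxy group on the neighbouring carbon. Right-hand side, in each member: a neutral molecule with N1 bonded to B9, plus an alcohol in which the former H9 sits on C3 and the former H1 on O5. New on the right: H1-O5 and H9-C3. Gone from the left: H1-N1 and B9-H9. C3-O5 drops to a single bond. Placement of the group, on both sides: directly on N1, an atom whose bonds change. In the (methoxycarbonyl)methyl member a methylene carbon joins N1 and the ester carbonyl carbon stands two bonds from N1; in the cyclopropyl member a carbon of the three-membered ring joins N1.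

Lower means further towards the negative; at 1.0 kcal/mol or less apart, two reaction energies are too close to call; only the level changes; the reaction energies stay electronic and in the gas phase; a reaction energy is, for both members, the difference between the separate, relaxed molecules of the two sides, left-hand side subtracted from right-hand side; the structures of reactants and products were optimised once, at B3LYP-D3(BJ)/def2-SVP, and both levels use them.

For the reaction energy at B3LYP-D3(BJ)/def2-SVP the calculation returns -24.3 kcal/mol for the (methoxycarbonyl)methyl member and -25.5 kcal/mol for the cyclopropyl member, so that the cyclopropyl member lies 1.2 kcal/mol lower.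

The reaction energies at B3LYP-D3(BJ)/def2-TZVP are -24.5 kcal/mol (the (methoxycarbonyl)methyl member) and -25.9 kcal/mol (the cyclopropyl member); the difference comes to 1.4 kcal/mol, and the lower value belongs to the cyclopropyl member.

The difference, the cyclopropyl member's reaction energy less the (methoxycarbonyl)methyl member's, is itself a reaction energy: that of a formal exchange, the cyclopropyl member's reaction run forwards and the (methoxycarbonyl)methyl member's run backwards.

The shifts from B3LYP-D3(BJ)/def2-SVP to B3LYP-D3(BJ)/def2-TZVP are -0.2 kcal/mol (the (methoxycarbonyl)methyl member) and -0.4 kcal/mol (the cyclopropyl member); the difference between the two changes by 0.2 kcal/mol, from -1.2 kcal/mol to -1.4 kcal/mol.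

Within the class (271 counted pairs from 249 reactions), 0.4 kcal/mol is the median size of a difference's change, 0.5 kcal/mol that of a reaction energy's shift; in eight pairs out of ten the change is 1.0 kcal/mol or less; ranking is possible at B3LYP-D3(BJ)/def2-SVP for 198 pairs: at B3LYP-D3(BJ)/def2-TZVP the ranking comes out the same in 187, opposite in none, too close to call in 11; this pair is part of that count.

For a pair of the class that was not counted, the difference at B3LYP-D3(BJ)/def2-SVP is kept as the estimate at B3LYP-D3(BJ)/def2-TZVP, with 1.0 kcal/mol either way covering eight cases out of ten; of the 198 ranked pairs the ranking survives in 187; single reaction energies are shifted more, but less than twice as much: 0.5 kcal/mol against 0.4 kcal/mol in the median; the 1.0 kcal/mol reflects how the differences scatter, not how accurate either level is.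

This pair's own difference changes by 0.2 kcal/mol between the two settings, within the rule's 1.0 kcal/mol; the ranking is the same both times: the cyclopropyl member lies lower at B3LYP-D3(BJ)/def2-SVP and at B3LYP-D3(BJ)/def2-TZVP.

How often such an estimate holds was counted on some computed cases of the class; for further cases it may hold less often.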